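Start at the reactant end of the path, every bond still as drawn on the left: `Fc1cccc([N:10]2[C:2](c3ccccc3)=[CH:8][C:9](=[O:5])[C:1]2=[O:3])c1>>Fc1cccc(/[N:10]=[C:2](\c2ccccc2)[CH:8]=[C:9]=[O:5])c1.[C-:1]#[O+:3]`. The step drawn here, read from left to right, is a loss of carbon monoxide from a pyrrole-2,3-dione to an imidoylketene.

The reactant is `[O:5]=[C:9]1[CH:8]=[C:2](c2ccccc2)[N:10](c2cccc(F)c2)[C:1]1=[O:3]`, a five-membered ring of one nitrogen and four carbons. Walk round it by labels. N10 is the ring nitrogen, bonded to C1 and C2. C2 is joined to C8 by the one carbon-carbon double bond of the ring. C8 carries the only hydrogen on the ring and is bonded to C9. C9 is a ketone carbon bearing O5. C1 is the other carbonyl carbon, bearing O3, and it closes the ring through its bonds to C9 and N10. The two carbonyl carbons, C1 and C9, are directly bonded.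

Now the groups. N10 bears a phenyl ring with a fluorine meta to the nitrogen. C2 bears an unsubstituted phenyl group. C8 bears its hydrogen. C1 and C9 bear nothing beyond their ring bonds and their oxygens.

What has to happen? Two bonds break: N10-C1 and C1-C9. These are the two ring bonds of C1, so C1 departs with O3 as carbon monoxide, `[C-:1]#[O+:3]`, and the ring is open. Between C1 and O3 the drawn structures go from a carbonyl double bond to the triple bond of carbon monoxide, with a formal negative charge on C1 and a formal positive charge on O3.

The rest happens along the remaining chain of N10, C2, C8, C9 and O5. Read it off the drawn product, `[O:5]=[C:9]=[CH:8]/[C:2](=[N:10]/c1cccc(F)c1)c1ccccc1`: N10-C2 rises to a double bond, C8-C2 drops to a single bond, and C9-C8 rises to a double bond. C9 now has double bonds on both sides, to C8 and to O5, which makes up the ketene end. N10 has two neighbours in the product, C2 and its fluorinated aryl ring. C2 keeps its phenyl group and C8 keeps its hydrogen. That is the whole step: one ring opened, one small molecule released, one open chain left.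

A bond's progress is the share made of its change in Wiberg bond order from end to end of the path; the energies, electronic, in the gas phase, at B3LYP-D3(BJ)/def2-SVP, count from the minimum at the reactant end of the path. The barrier comes to 40.7 kcal/mol, the reaction energy to +32.8 kcal/mol. The saddle point has N10-C1 at 2.12 Å (bond order 0.28) and C1-C9 at 2.24 Å (bond order 0.26). 73%: so far, on the mean, the two breaking bonds have come at the saddle point; over 193 steps of the class, computed alike, the median is 74%, and the middle eight tenths run from 72% to 77%: this step lies at the lower edge of that span, within a point of its end. Halved at the median of their reaction energies, +37.8 kcal/mol, these steps show a median of 73% at the saddle points of the less uphill half and of 75% in the other half: in this class the bonds have come less far at the saddle points of the less uphill steps; this step is of the less uphill half. Beside two other classes computed alike, from the most downhill on, each with its median reaction energy and the median of how far the bonds have come at its saddle points: a hydroboration of an alkyne by a free monomeric borane, boron and hydrogen adding to one side over four centres, 75 steps: -48.8 kcal/mol, 28%; a Wolff rearrangement, 104 steps: -23.2 kcal/mol, 40%; this step's class, 193 steps: +37.8 kcal/mol, 74%. Within 3 points of the median of this step's class: there lie eight of ten or more of its steps, and so much a next step of the class has to allow for; less far the less uphill that next step is. This step's reaction energy is better taken from ωB97M-V/def2-TZVP, which on the same geometries gives +24.3 kcal/mol. At ωB97M-V/def2-TZVP the median reaction energy for this step's class would be about +29 kcal/mol in place of +37.8 kcal/mol. At ωB97M-V/def2-TZVP the median reaction energy for the Wolff rearrangement would be about -33 kcal/mol in place of -23.2 kcal/mol.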